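In the reaction `C[C:4]1=[CH:2][CH:6]=[CH:5]C1.N#C[C:3]#[CH:9]>>C[C@:4]12C[C@H:5]([CH:6]=[CH:2]1)[CH:9]=[C:3]2C#N`, a methyl group sits on C4, one end of the diene, and a ring methylene stands next to both C4 and C5, the other end; on the alkyne, a cyano group sits on C3 and a hydrogen on C9. As drawn, from left to right, this step is a Diels-Alder reaction with an alkyne as the dienophile. The left side holds two separate molecules. One is a methyl-substituted cyclopentadiene, a five-membered carbon ring with double bonds C4-C2 and C6-C5, linked by the single bond C2-C6. The other is an alkyne bearing a nitrile, with its triple bond between C3 and C9. The right side holds one bicyclic molecule with C4 and C5 as its bridgeheads, linked by three bridges: the ring methylene, the unit of C2 and C6, and the unit of C3 and C9. Two bonds form, C4-C3 and C5-C9, and none breaks. C4-C2 drops to a single bond, and C6-C5 drops to a single bond. C2-C6 rises to a double bond. C3-C9, a triple bond on the left, is a double bond on the right. In the product, C4 carries the methyl group, the ring methylene, C2 and C3. C5 carries the ring methylene, C6, C9 and a hydrogen. The cyano group stands on C3, one end of the double bond to C9. Both levels are run on one set of geometries, from B3LYP-D3(BJ)/def2-SVP; by reaction energy is meant the difference between the separate, relaxed molecules of the two sides; the comparison is of electronic energies in the gas phase. This step's reaction energy is -38.2 kcal/mol at B3LYP-D3(BJ)/def2-SVP and -32.4 kcal/mol at B3LYP-D3(BJ)/def2-TZVP; that is a shift of +5.8 kcal/mol. For this class (121 counted steps), the median shift is +5.7 kcal/mol and eight of ten fall between +4.9 kcal/mol and +8.3 kcal/mol; this step is among those counted and lies inside that span. Given a further step of the class, add 5.7 kcal/mol to the value at B3LYP-D3(BJ)/def2-SVP, and the result estimates its reaction energy at B3LYP-D3(BJ)/def2-TZVP, allowing 2.6 kcal/mol (how far the span above reaches from its median); such a margin covers the move from one level to the other and says nothing of the error left at the second. Worked on this step, -38.2 kcal/mol plus 5.7 kcal/mol makes -32.5 kcal/mol, against -32.4 kcal/mol at B3LYP-D3(BJ)/def2-TZVP, 0.1 kcal/mol away, inside the margin.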